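I have two computed barriers for this one step on one set of geometries: how far apart do they lie, and what do I allow for on a next step of its class?

Take the drawing first, and look at which groups stand on the reacting atoms: `C[N-:5][N+:2]#[C:7]C(F)(F)F.O=[N+]([O-])[CH:3]=[CH2:4]>>C[N:5]1[N:2]=[C:7](C(F)(F)F)[CH2:4][C@@H:3]1[N+](=O)[O-]`. As drawn, from left to right, this step is a 1,3-dipolar cycloaddition of a nitrile imine to an alkene.

On the left stands the nitrile imine, a chain of three reacting atoms: N5, N2 and C7. N5 carries a methyl group and a formal negative charge, N2 carries a formal positive charge, and a triple bond joins N2 to C7. C7 carries a trifluoromethyl group. The partner is nitroethene, whose two reacting atoms, C3 and C4, share a double bond. C3 carries the nitro group and one hydrogen, and C4 is a methylene end with two hydrogens.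

The drawing pairs the ends of the chain with the ends of the alkene: the nitrogen with the methyl group meets the carbon with the nitro group, and the carbon with the trifluoromethyl group meets the methylene end. N5-C3 forms, and C7-C4 forms. C7-N2 drops to a double bond, and C4-C3 drops to a single bond. N5-N2 is drawn as a single bond on both sides of the arrow. At the saddle point the five reacting atoms form a ring.

The product is a five-membered ring in which N5 and N2 carry no formal charge any more, and C3, bearing the nitro group, is a stereocentre drawn in one configuration.

Barriers from the complex of the two partners, in electronic energy, in the gas phase, on geometries optimised at B3LYP-D3(BJ)/def2-SVP. The barriers here count from the complex to which the two molecules first bind: at B3LYP-D3(BJ)/def2-SVP it lies 8.9 kcal/mol below them, and from them the barrier would read -5.8 kcal/mol, a negative number. One caution: in a basis of this size each partner borrows the other's basis functions once the two are close, which lowers the complex and the transition state by a few kcal/mol against the separated molecules (basis-set superposition). The barrier of this step: 3.1 kcal/mol at B3LYP-D3(BJ)/def2-SVP; 4.1 kcal/mol at B3LYP-D3(BJ)/def2-TZVP; the move, +1.0 kcal/mol. In its class, 285 steps computed alike, the same change comes to +0.7 kcal/mol in the median and to between +0.1 kcal/mol and +1.5 kcal/mol in eight of ten: this step lies inside that span. Add the class's median to a barrier at B3LYP-D3(BJ)/def2-SVP: in eight of ten or more of these steps the sum lay within 0.8 kcal/mol of the barrier at B3LYP-D3(BJ)/def2-TZVP; on a next step of the class allow for as much. On this step itself 3.1 kcal/mol with the median added gives 3.8 kcal/mol, 0.3 kcal/mol from the 4.1 kcal/mol at B3LYP-D3(BJ)/def2-TZVP: within that allowance; without the median added the miss is 1.0 kcal/mol; this step is one of the 285 steps counted.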